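What could the forecaster see, and what could it not? It had the structures, the bonds that change, the level and the medium. It had no energy, no distance and no bond order from the calculation. Everything it said has to be weighed with that in mind. The step as drawn is `O=c1o[cH:6][c:2](C(F)(F)F)[cH:8][cH:9]1.COB(OC)[C:5]#[CH:4]>>COB(OC)[C:5]1=[CH:4][C@@H:9]2C(=O)O[C@H:6]1[C:2](C(F)(F)F)=[CH:8]2`. The step drawn here, read from left to right, is a Diels-Alder reaction of a 2-pyrone with an alkyne. Partner A is `O=c1[cH:9][cH:8][c:2](C(F)(F)F)[cH:6]o1`, which bears C2, C6, C8 and C9, and partner B is `[CH:4]#[C:5]B(OC)OC`, which bears C4 and C5.

What can be read off those structures? The ring of partner A has six atoms: the carbonyl carbon, the ring oxygen, C6, C2, C8 and C9. C6 is joined to the ring oxygen, C9 to the carbonyl carbon, and C2 carries the trifluoromethyl group. In partner B, C5 carries the dimethoxyboryl group and C4 carries a hydrogen. Two bonds must form, C9-C4 and C6-C5. The product draws double bonds between C4 and C5 and between C2 and C8.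

How hard should the step be? The forecaster reasoned that the lactone carbonyl and the trifluoromethyl group would leave partner A poor in electrons. It reasoned that the empty orbital on boron would pull density from the triple bond of partner B. The forecaster concluded that two electron-poor partners would make a weak match. It also thought that a stiff linear alkyne should react more reluctantly than an alkene, and it expected a barrier above that of a strongly activated alkyne.

Would the two new bonds be equal in length? The forecaster argued that polarisation of the alkyne would make C4 the carbon most eager to accept electrons. It expected the dimethoxyboryl group on C5 to work the same way. The forecaster concluded that C9-C4 should be the shorter bond and that C6-C5 should be noticeably longer. It pictured both bonds as still long and judged that the transition state should be central.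

Every one of those claims needs a number, and an energy needs its terms fixed beforehand: energies are given in electronic energy at ωB97M-V/def2-TZVP//B3LYP-D3(BJ)/def2-SVP in the gas phase, unless something else is named, and a barrier is counted from the separated molecules. What does it cost to bring each partner into its shape at the saddle point? The electronic distortion energy of partner A at B3LYP-D3(BJ)/def2-SVP in the gas phase, 22.8 kcal/mol, is larger than that of partner B, 10.9 kcal/mol. Set against that stands an electronic interaction energy of -19.5 kcal/mol between the two distorted partners at the transition state at B3LYP-D3(BJ)/def2-SVP in the gas phase. How high, then, is the climb? One figure is a barrier of 14.3 kcal/mol in electronic energy above the separated molecules at B3LYP-D3(BJ)/def2-SVP in the gas phase. Next comes a barrier of 19.8 kcal/mol in electronic energy above the separated molecules at ωB97M-V/def2-TZVP//B3LYP-D3(BJ)/def2-SVP in the gas phase. The blind forecast of 26.0 kcal/mol for the barrier in electronic energy above the separated molecules at ωB97M-V/def2-TZVP//B3LYP-D3(BJ)/def2-SVP in the gas phase came out 6.2 kcal/mol too high. And what waits at the far end? The two sides are separated by a reaction energy of -36.5 kcal/mol in electronic energy between the separate, relaxed molecules of the two sides at ωB97M-V/def2-TZVP//B3LYP-D3(BJ)/def2-SVP in the gas phase.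

Does anything interrupt the way there? The path runs in one stage. Now the geometry, and a yardstick is needed for it: what does a finished bond look like? The optimised product has a C9-C4 distance of 1.53 Å at the product end of the path and a C6-C5 distance of 1.53 Å. At the saddle point, the bond reaching the carbon beside the carbonyl shows a C9-C4 distance of 2.07 Å at the transition state. The forecast of 2.18 Å for C9-C4 came out 0.11 Å too long, which counts as a hit. The bond reaching the carbon beside the ring oxygen shows a C6-C5 distance of 2.27 Å. As for this second bond, the forecast of 2.38 Å for C6-C5 came out 0.11 Å too long, which counts as a hit.

Distances alone leave one question open, and answering it takes a second measure: by bond order is meant the Wiberg bond order in the IAO basis, by charge the IAO charge, at B3LYP-D3(BJ)/def2-SVP. What do the bonds of the two partners look like at the saddle point? The ring of partner A has a C8-C2 bond order of 1.44 at the transition state, and partner B has a C4-C5 bond order of 2.39. The new bonds come in with a C9-C4 bond order of 0.42 and a C6-C5 bond order of 0.32. Put as progress, C9-C4 stands at 43% of its change in bond order, and C6-C5 stands at 33% of its change in bond order. On average the two forming bonds stand at 38% of their change in bond order, with a synchronicity of 0.87 at the transition state. The blind forecast that the transition state would be central does not hold: this is an early transition state.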